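The reaction as drawn, `C=[C:1]=[CH:5][C:8](O)=[O:6]>>C=[C:1]1[O:6][C:8](O)=[CH:5]1`, starts from buta-2,3-dienoic acid, in which a terminal methylene group sits on C1 and a carboxylic acid group on C5. Sorted by what happens to the bonds, this step stands with steps that start from one molecule, from a public data set, recomputed at one level, in which likewise a carbon-oxygen bond forms, a carbon-carbon single bond becomes a double bond, a carbon-carbon double bond becomes a single bond and a carbon-oxygen double bond becomes a single bond. For the class it counts which bonds change and which of them share an atom, nothing else in the molecule; no member has more than 8 non-hydrogen atoms. C1 is the central carbon of the allene unit, doubly bonded to the methylene carbon and to C5. C5 carries one hydrogen and is singly bonded to C8, the carbon of the acid group. C8 bears a hydroxyl group and the carbonyl oxygen O6. Along the chain O6, C8, C5, C1, the two end atoms are the ones that join: the new bond C1-O6 forms. C1-C5 drops to a single bond, C8-C5 rises to a double bond, and C8-O6 drops to a single bond. The product, `C=[C:1]1[CH:5]=[C:8](O)[O:6]1`, is new in its four-membered ring, in which O6 bridges C1 and C8; the methylene double bond on C1 now stands outside a ring, and the hydroxyl group sits on a doubly bonded ring carbon. The two barriers told here count from the minimum at the reactant end of the path; in this class one molecule passes through the saddle point; all at B3LYP-D3(BJ)/def2-SVP in the gas phase, the geometries and harmonic frequencies too. No vibration is ever at rest; what all of them keep at absolute zero is the zero-point energy, and its change enters the barrier. The electronic barrier of this step, 46.0 kcal/mol, becomes 44.8 kcal/mol with zero-point energy: the correction amounts to -1.2 kcal/mol. -0.9 kcal/mol is the median correction over 108 of the class's steps, and -1.6 kcal/mol to -0.3 kcal/mol holds four in five of them; the step told here lies inside that range. Taking 0.9 kcal/mol off the electronic barrier of each of these steps gave the one with zero-point energy to within 0.7 kcal/mol in at least four cases in five: the margin to keep. Here: 46.0 kcal/mol less 0.9 kcal/mol leaves 45.1 kcal/mol, against 44.8 kcal/mol computed: 0.3 kcal/mol apart, inside the margin.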